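Let us begin with what our forecaster can see and what it cannot. It has the two structures, the bonds that change, the level and the medium, and it has no energy, no length and no bond order from the calculation. We put on the board just what it sees: `Clc1cccc([C:6]#[N+:3][O-:5])c1.C[C:4]#[CH:1]>>C[c:4]1[c:6](-c2cccc(Cl)c2)[n:3][o:5][cH:1]1`. The step drawn here, read from left to right, is a 1,3-dipolar cycloaddition of a nitrile oxide to an alkyne. Partner A is `[O-:5][N+:3]#[C:6]c1cccc(Cl)c1`, which bears N3, O5 and C6, and partner B is `[CH:1]#[C:4]C`, which bears C1 and C4.

Reading the drawing, C6 carries the aryl ring with its chlorine and is joined to N3, and N3 is joined to O5. In the other molecule C4 carries the methyl group and C1 carries a hydrogen, with a triple bond between them. C6-C4 forms and O5-C1 forms in the same step. The drawn product holds a five-membered ring of C1, C4, C6, N3 and O5.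

What should a chemist with only this drawing say? The forecaster reasoned that the methyl group on C4 would be a modest donor and would make C1 the more nucleophilic end of the alkyne. That end would prefer to meet the electrophilic C6, and the pairing drawn here would be the opposite one. The forecaster expected this mismatch to raise the barrier somewhat. It expected the methyl group to hinder the approach of the aryl-bearing C6 to C4 as well. The chlorine on the aryl ring should change little overall. The forecaster judged that an unactivated alkyne would give a moderate electronic barrier. It reasoned that the loss of translational and rotational entropy in bringing two molecules together would add a further free-energy cost. The forecaster concluded that these costs would set the height of the barrier.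

Then the forecaster pictured the saddle point. The forecaster reasoned that C6-C4 would have the better-matched orbital pair and would be the more advanced of the two new bonds. It expected O5-C1 to lag at a greater length. It concluded that the transition state should sit on the early side because the step should be strongly exergonic with both new bonds still long and the triple bonds only mildly bent.

Now to the calculation, and to the saddle point, where the reacting atoms form a ring of five atoms. The optimised structure has C6-C4 at 2.25 Å at the transition state. The forecast of 2.20 Å for C6-C4 proved 0.05 Å too short, which counts as a hit. Turning to the carbon-oxygen contact, we find O5-C1 at 2.26 Å. The forecast of 2.38 Å for O5-C1 proved 0.12 Å too long, which counts as a hit. For scale, the closed ring has C6-C4 at 1.44 Å at the product end of the path and O5-C1 at 1.34 Å.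

We need one definition on the board. By bond order is meant the Wiberg bond order in the IAO basis, by charge the IAO charge, at B3LYP-D3(BJ)/def2-SVP. The saddle point carries C6-C4 with a bond order of 0.26 at the transition state and O5-C1 with a bond order of 0.23. The bonds already present in the partners stand at N3-O5 with a bond order of 1.41, C6-N3 with a bond order of 2.08 and C4-C1 with a bond order of 2.59. Against the two ends of the path, C6-C4 has made 22% of its change in bond order, and O5-C1 has made 19% of its change in bond order. On average the two forming bonds stand at 20% of their change in bond order. Where, then, does the saddle point stand on the path? The blind forecast that the transition state would be early holds: the saddle point is early.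

Now the frontier orbitals of the two partners. The gap from the HOMO of partner B to the LUMO of partner A at B3LYP-D3(BJ)/def2-SVP, 5.5 eV, is smaller than the gap from the HOMO of partner A to the LUMO of partner B at B3LYP-D3(BJ)/def2-SVP, 8.0 eV. On the atoms that meet, we set a charge of -0.36 e on O5 at the reactant end of the path beside a charge of -0.30 e on O5 at the transition state. The matching pair for the alkyne end is a charge of -0.25 e on C1 at the reactant end of the path and a charge of -0.18 e on C1 at the transition state.

We come at last to the energies. The level is ωB97M-V/def2-TZVP//B3LYP-D3(BJ)/def2-SVP in the gas phase, the energies are given in free energy (low modes after Grimme, 1 M) and a barrier is counted from the separated molecules, unless something else is named. The step as a whole comes with a -65.8 kcal/mol reaction energy in free energy (low modes after Grimme, 1 M) between the separate, relaxed molecules of the two sides at ωB97M-V/def2-TZVP//B3LYP-D3(BJ)/def2-SVP in the gas phase. Now a change of surroundings. At B3LYP-D3(BJ)/def2-SVP, in electronic energy, the SMD (solvation model based on density) continuum model of acetonitrile in place of the gas phase raises the barrier, counted from the separated molecules, by 1.9 kcal/mol. The companion comparison is this one: at B3LYP-D3(BJ)/def2-SVP, in electronic energy, the SMD (solvation model based on density) continuum model of toluene in place of the gas phase raises the barrier, counted from the separated molecules, by 1.8 kcal/mol. How high is the climb? Level after level on the same structures (the saddle point and the minima on both sides, from B3LYP-D3(BJ)/def2-SVP), the barrier in free energy (low modes after Grimme, 1 M) above the separated molecules in the gas phase reads 23.5 kcal/mol at B3LYP-D3(BJ)/def2-SVP, 28.0 kcal/mol at B3LYP/6-31G(d), 21.4 kcal/mol at B3LYP-D3(BJ)/6-31G(d), 29.5 kcal/mol at ωB97X-D/def2-TZVP and 27.3 kcal/mol at ωB97M-V/def2-TZVP. The blind forecast of 25.0 kcal/mol for the barrier in free energy (low modes after Grimme, 1 M) above the separated molecules at ωB97M-V/def2-TZVP//B3LYP-D3(BJ)/def2-SVP in the gas phase proved 2.3 kcal/mol too low.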